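How high is the barrier when a formyl group moves from nitrogen to carbon in this molecule, and how near did a blind forecast come to it?

Let us begin with what the forecaster had in front of it. It could see the structures, the bonds that change, the level and the medium, and it could see what was being asked. It could see no number of the calculation: no energy, no distance, no bond order. The reaction it was shown is this: `N/[CH:9]=[CH:1]/[N:5](O)[CH:4]=O>>N[CH:9]([CH:4]=O)/[CH:1]=[N:5]/O`.

Take a moment to read the left side atom by atom, as you would with a pencil. C9 carries an amino group and is double-bonded to C1. C1 is bonded to N5, and N5 carries a hydroxyl group and the formyl carbon C4. On the right side C4 sits on C9, which still has its amino group. C1 and N5 are now joined by a double bond, and the hydroxyl group stays on N5. So C4-C9 forms and N5-C4 breaks. N5-C1 rises to a double bond, and C1-C9 drops to a single bond.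

Now follow the forecaster. The forecaster reasoned that C4, N5, C1 and C9 would have to gather into a ring of four atoms at the transition state. It thought such a shift should be costly because the ring would be tight and the orbital arrangement poor. It expected the substituents to soften that cost. The forecaster argued, mistakenly, that the amino group on C9 would make that carbon nucleophilic, when such a donor in fact makes the far alkene carbon, C1, nucleophilic. It reasoned that the carbonyl oxygen on C4 could accept electrons as the new bond was built. It thought that the hydroxyl on N5 would make that nitrogen a good leaving atom. The forecaster pictured C9 attacking C4 like an addition to a carbonyl, and it pictured N5-C4 loosening in response. It expected C4-C9 to be fairly developed at the saddle point, and it expected N5-C4 to be only partly stretched. The forecaster judged that the saddle point would lie central between reactant and product. The forecaster concluded with one figure for the barrier and one length for each of those two bonds.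

Now we can open the calculation. Throughout, energies are given in electronic energy at B3LYP-D3(BJ)/def2-SVP in the gas phase, unless something else is named, and a barrier is counted from the minimum at the reactant end of the path. Let us take the height first. The calculation gives a barrier of 51.8 kcal/mol in electronic energy above the minimum at the reactant end of the path at ωB97M-V/def2-TZVP//B3LYP-D3(BJ)/def2-SVP in the gas phase. Next comes a barrier of 52.9 kcal/mol in electronic energy above the minimum at the reactant end of the path at M06-2X/def2-TZVP//B3LYP-D3(BJ)/def2-SVP in the gas phase. Last stands a barrier of 53.5 kcal/mol in electronic energy above the minimum at the reactant end of the path at B3LYP-D3(BJ)/def2-SVP in the gas phase. The blind forecast of 32.0 kcal/mol for the barrier in electronic energy above the minimum at the reactant end of the path at B3LYP-D3(BJ)/def2-SVP in the gas phase came out 21.5 kcal/mol too low. The step also carries a 10.8 kcal/mol reaction energy in electronic energy between the minima at the two ends of the path at B3LYP-D3(BJ)/def2-SVP in the gas phase.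

Now for the shape of the path, where your pencil reading of the bonds becomes useful. The path runs in one stage. Start with the bond that the formyl carbon leaves. On that side the optimised structure has an N5-C4 distance of 1.35 Å at the reactant end of the path and an N5-C4 distance of 1.56 Å at the transition state. The forecast of 1.80 Å for N5-C4 came out 0.24 Å too long. Now look at the bond that the formyl carbon gains. Here the computed geometry has a C4-C9 distance of 1.53 Å at the product end of the path and a C4-C9 distance of 1.86 Å at the transition state. Concerning that new bond, the forecast of 2.05 Å for C4-C9 came out 0.19 Å too long.

One question remains, the look of the transition state. For this question, the charges are IAO charges and the bond orders are of Wiberg's kind, in the IAO basis. At the saddle point you find C4-C9 with a bond order of 0.56 at the transition state and N5-C4 with a bond order of 0.76. Beside them stand N5-C1 with a bond order of 1.57 and C1-C9 with a bond order of 1.15. C4-C9 has made 59% of its change in bond order, and N5-C4 has made 40% of its change in bond order. On average the two forming and breaking bonds stand at 49% of their change in bond order, with a synchronicity of 0.81 at the transition state. The blind forecast that the transition state would be central holds: the saddle point is central.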